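`CC[C:3]1=[CH:1][C:4](=[O:5])[C:10](=[O:9])[O:7]1`

The bonds at stake are O7-C10 and C10-C4, which both break in `CC[C:3]1=[CH:1][C:4](=[O:5])[C:10](=[O:9])[O:7]1>>CC[C:3]([CH:1]=[C:4]=[O:5])=[O:7].[C-:10]#[O+:9]`.

As drawn, from left to right, this step is a loss of carbon monoxide from a furan-2,3-dione to an alpha-oxoketene.

What is the molecule on the left? It is a five-membered ring of O7, C3, C1, C4 and C10. C3 and C1 share a double bond, and C4 and C10 are neighbouring carbonyl carbons, carrying O5 and O9. O7 links C10 to C3. An ethyl group sits on C3, and C1 carries one hydrogen.

What stands on the right? There are two separate molecules. One is an open chain: C3 bears the ethyl group and the ketone oxygen O7, and C1 joins it to the ketene end, C4 with O5. The other is carbon monoxide, made of C10 and O9.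

Which bonds are new? No new pair of atoms is joined. O7-C3 rises to a double bond, C4-C1 rises to a double bond, and C1-C3 drops to a single bond. C10-O9 becomes the triple bond of carbon monoxide.

By reaction energy is meant the difference between the separate, relaxed molecules of the two sides; one set of geometries, optimised at B3LYP-D3(BJ)/def2-SVP, serves both levels; the comparison is of electronic energies in the gas phase.

At B3LYP-D3(BJ)/def2-SVP this step's reaction energy is 20.6 kcal/mol; at B3LYP-D3(BJ)/def2-TZVP it is 14.1 kcal/mol; the shift is -6.5 kcal/mol.

Within the class, over 350 counted steps, the median shift is -6.6 kcal/mol and eight of ten fall between -7.7 kcal/mol and -6.1 kcal/mol; this step, one of those counted, lies inside that span.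

For a further step of this class, take 6.6 kcal/mol off the value at B3LYP-D3(BJ)/def2-SVP, and the result estimates its reaction energy at B3LYP-D3(BJ)/def2-TZVP, usually to within 1.1 kcal/mol, as far as that span reaches from the median; such a margin covers the move from one level to the other and says nothing of the error left at the second.

On this step: 20.6 kcal/mol less 6.6 kcal/mol gives 14.0 kcal/mol, against 14.1 kcal/mol at B3LYP-D3(BJ)/def2-TZVP; 0.1 kcal/mol apart, inside the margin.

How often such an estimate holds was counted on some computed cases of the class; for further cases it may hold less often.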